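Both reactants are five-membered rings, `C[C:6]1=[C:8]([Si](C)(C)C)[C:2](=O)[C:9](=[O:4])[N:5]1C` and `C[C:6]1=[C:8](C(F)(F)F)[C:2](=[O:10])[C:9](=[O:4])[N:5]1C`. Going round the ring: N5 carries a methyl group, C6 carries a methyl group, C8 carries the group that varies, and C2 and C9 are two adjacent carbonyl carbons closing back onto N5. The trimethylsilyl member has silicon on C8, and the trifluoromethyl member has a carbon with three fluorines there. Nothing else differs.

The step expels carbon monoxide. Two bonds break, N5-C9 and C9-C2, and C9 leaves with O4. The ring opens to `C/[N:5]=[C:6](\C)[C:8](=[C:2]=O)[Si](C)(C)C` or `C/[N:5]=[C:6](\C)[C:8](=[C:2]=[O:10])C(F)(F)F`: N5-C6 rises to a double bond, C2-C8 rises to a double bond and C8-C6 drops to a single bond, while C9-O4 rises to a triple bond in the departing carbon monoxide. The varied group therefore stands directly on a reacting atom. C8 keeps both its neighbours, C2 and C6, and its bonds to both change order. C2 is the atom that loses C9.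

From the structures alone one would expect the group on C8 to matter, since C8 should already carry much of its ketene character at the transition state. The forecaster reasoned that a trimethylsilyl group would stabilize a ketene terminus. It argued that a trifluoromethyl group would pull density out of that carbon and would destabilize the developing cumulene. It expected that group to drain the enamine part of the ring as well, which should be pushing electrons toward the breaking bonds at C9. The forecaster concluded that the trimethylsilyl member would have the lower barrier. It guessed a definite size for the gap too.

Energies are given in electronic energy at ωB97M-V/def2-TZVP//B3LYP-D3(BJ)/def2-SVP in the gas phase, unless something else is named, and a barrier is counted from the reactant at its lowest located minimum. The blind forecast that the trimethylsilyl member would have the lower barrier holds: the barrier in electronic energy above the reactant at its lowest located minimum at ωB97M-V/def2-TZVP//B3LYP-D3(BJ)/def2-SVP in the gas phase for the trifluoromethyl member, 45.3 kcal/mol, is higher than that for the trimethylsilyl member, 44.0 kcal/mol. On the size of the gap, the blind forecast of 4.0 kcal/mol for the gap by which the trimethylsilyl member would lie below the other, both barriers taken in electronic energy above the reactant at its lowest located minimum at ωB97M-V/def2-TZVP//B3LYP-D3(BJ)/def2-SVP in the gas phase, came out 2.7 kcal/mol too large. Written as one difference, the barrier in electronic energy above the reactant at its lowest located minimum at ωB97M-V/def2-TZVP//B3LYP-D3(BJ)/def2-SVP in the gas phase of the trimethylsilyl member lies 1.3 kcal/mol below that of the trifluoromethyl member. For the level used for the geometries, the barrier in electronic energy above the reactant at its lowest located minimum at B3LYP-D3(BJ)/def2-SVP in the gas phase for the trimethylsilyl member, 46.2 kcal/mol, is lower than that for the trifluoromethyl member, 48.4 kcal/mol. At the end of the step, the reaction energy in electronic energy between the separate, relaxed molecules of the two sides at ωB97M-V/def2-TZVP//B3LYP-D3(BJ)/def2-SVP in the gas phase for the trifluoromethyl member, 32.6 kcal/mol, is higher than that for the trimethylsilyl member, 25.3 kcal/mol.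

Now the two saddle points, one bond at a time. Bond orders are Wiberg bond orders in the IAO basis and charges are IAO charges, at B3LYP-D3(BJ)/def2-SVP. On position along the path, the transition state is late in both members. C2 is the neighbour of C8. Start with C9-C2. C9-C2 at the transition state of the trimethylsilyl member, 2.30 Å, is shorter than that bond at the transition state of the trifluoromethyl member, 2.36 Å. Stay on C2. The charge on C2 at the transition state of the trifluoromethyl member, 0.47 e, is more positive than that at the transition state of the trimethylsilyl member, 0.44 e. Now the atoms of the other breaking bond: the two members are about the same in the charge on N5 and the charge on C9, all at the transition state. That bond itself is N5-C9. N5-C9 at the transition state of the trifluoromethyl member, 2.12 Å, is longer than that bond at the transition state of the trimethylsilyl member, 2.01 Å.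

Does the barrier go along with the N5-C9 distance at the transition state? In this pair the lower barrier in electronic energy above the reactant at its lowest located minimum at ωB97M-V/def2-TZVP//B3LYP-D3(BJ)/def2-SVP in the gas phase goes with the shorter N5-C9 distance at the transition state.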